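`CC(C)/[CH:5]=[S+:6]/[O-:9].C[C:2](C)=[CH:3]C=O>>CC(C)[C@@H:5]1[S:6][O:9][C:2](C)(C)[C@@H:3]1C=O`

`CC(C)/[CH:5]=[S+:6]/[O-:9].C[C:2](C)=[CH:3]OC(F)(F)F>>CC(C)[C@@H:5]1[S:6][O:9][C:2](C)(C)[C@@H:3]1OC(F)(F)F`

The two reactions shown share their class: either one, taken from left to right as drawn, is a 1,3-dipolar cycloaddition of a sulfine (a thiocarbonyl oxide) to an alkene.

Both members start from one and the same sulfine on the left-hand side: C5 carries an isopropyl group and a hydrogen and is doubly bonded to S6, with a positive formal charge on S6 and a negative one on O9. Beside it stands an alkene whose double bond joins C3 to C2, and C2 carries two methyl groups. On the right-hand side of each reaction stands one molecule, a five-membered ring running through C5, S6, O9, C2 and C3 and back to C5. The right-hand side has two bonds that the left-hand side lacks: C5-C3 and O9-C2 are new. No connection between two atoms is gone entirely, but two double bonds are: C5-S6 drops to a single bond, and C3-C2 drops to a single bond. The formal charges on S6 and O9 are absent from the ring.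

The one group that is changed is the substituent on C3. In the formyl member it is a formyl group, attached through its carbon; in the trifluoromethoxy member it is a trifluoromethoxy group, attached through its oxygen. C3 is itself an atom whose bonds change, so the group stands directly on such an atom on both sides: on the left on an alkene carbon, on the right on a ring carbon bonded to C5 and C2.

Right-hand side less left-hand side, taken between the separate, relaxed molecules of the two sides: that is either member's reaction energy; at neither level is a structure relaxed again: reactants and products stand as optimised at B3LYP-D3(BJ)/def2-SVP; lower means more negative or less positive, and a lower member is named only where the two differ by more than 1.0 kcal/mol; only the level changes; the reaction energies stay electronic and in the gas phase.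

Taken at B3LYP-D3(BJ)/def2-SVP, the reaction energy is -40.2 kcal/mol in the formyl member's case and -44.8 kcal/mol in the trifluoromethoxy member's; the difference comes to 4.6 kcal/mol, and the lower value belongs to the trifluoromethoxy member.

At B3LYP-D3(BJ)/def2-TZVP, -22.6 kcal/mol is computed as the reaction energy of the formyl member, -25.2 kcal/mol as that of the trifluoromethoxy member; the trifluoromethoxy member's reaction energy is the lower of the two, by 2.6 kcal/mol.

Subtracting the formyl member's reaction energy from the trifluoromethoxy member's gives the energy of a formal exchange: the trifluoromethoxy member's reaction forwards, the formyl member's backwards.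

On going from B3LYP-D3(BJ)/def2-SVP to B3LYP-D3(BJ)/def2-TZVP the reaction energy of the formyl member shifts by +17.6 kcal/mol, the one of the trifluoromethoxy member by +19.6 kcal/mol; the difference between the two changes by 2.0 kcal/mol, from -4.6 kcal/mol to -2.6 kcal/mol.

In this class, where 480 pairs of 376 reactions are counted, the median shift of a reaction energy is 18.3 kcal/mol in size, the median change of a difference 0.6 kcal/mol; eight in ten differences change by 1.5 kcal/mol or less; ranking is possible at B3LYP-D3(BJ)/def2-SVP for 374 pairs: at B3LYP-D3(BJ)/def2-TZVP the ranking comes out the same in 329, opposite in 2, too close to call in 43; this pair was itself counted.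

In the case of one more pair from this class, the difference at B3LYP-D3(BJ)/def2-TZVP can be put equal to the one at B3LYP-D3(BJ)/def2-SVP, a rule that is off by 1.5 kcal/mol or less eight times out of ten; of the 374 ranked pairs the ranking survives in 329; for a single reaction energy the median shift is 18.3 kcal/mol, two times the difference's 0.6 kcal/mol or more; what is measured is the change of level, not the error of either level.

Held against that rule, this pair's difference changes by 2.0 kcal/mol, outside the rule's 1.5 kcal/mol; the ranking is the same both times: the trifluoromethoxy member lies lower at B3LYP-D3(BJ)/def2-SVP and at B3LYP-D3(BJ)/def2-TZVP.

How often such an estimate holds was counted on some computed cases of the class; for further cases it may hold less often.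

B3LYP-D3(BJ)/def2-TZVP puts the reaction energies too high: on the same geometries ωB97M-V/def2-TZVP gives -34.8 kcal/mol for the formyl member and -36.7 kcal/mol for the trifluoromethoxy member.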